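The question: for the step `C[SiH2:7][CH2:8][C@@H:4](C1CC1)[F:6]>>C[SiH2:7][F:6].C1CC1[CH:4]=[CH2:8]`, how high is the barrier and what does the transition state look like?

The forecaster could see the structures, the bonds that change, the level, the medium and what was asked; it could see no number of the calculation. As drawn, from left to right, this step is a four-centre beta-elimination of a 2-substituted ethylsilane. In the drawing, Si7 carries a methyl group and is bonded to C8, and C8 is bonded to C4, which carries F6 and the cyclopropyl group. On the product side F6 is bonded to Si7, and C8-C4 rises to a double bond in the alkene that keeps the cyclopropyl group. Three drawn bonds change: Si7-F6 forms, while Si7-C8 breaks and C4-F6 breaks.

The forecaster reasoned that a weak silicon-carbon bond and a moderately strong carbon-fluorine bond would be traded for a very strong silicon-fluorine bond. It inferred that the step should be clearly exothermic and that the transition state should not be late. The forecaster thought the cyclopropyl group should act as a donor toward a developing cationic centre at C4 and should lower the barrier. The forecaster argued that a four-centre transition state would still be costly to reach and that the carbon-fluorine bond would be hard to loosen. The forecaster judged that its barrier figure should come from weighing these effects. It reasoned from normal bond lengths that the silicon-carbon bond would be clearly stretched at the transition state and that the forming silicon-fluorine bond would still exceed its normal length. The forecaster concluded that the transition state would be central and that this would balance the exothermic exchange against the need to break two bonds before the strong new bond was complete.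

Now to the calculation. Unless the sentence names something else, read every energy as enthalpy at PBE0-D3(BJ)/def2-TZVP on geometries from B3LYP-D3(BJ)/def2-SVP in the gas phase and every barrier as measured from the reactant at its lowest located minimum. For the climb to the saddle point, the calculation gives a barrier that comes to 29.7 kcal/mol above the reactant at its lowest located minimum, in enthalpy at PBE0-D3(BJ)/def2-TZVP//B3LYP-D3(BJ)/def2-SVP in the gas phase. The blind forecast of 32.0 kcal/mol for the barrier in enthalpy above the reactant at its lowest located minimum at PBE0-D3(BJ)/def2-TZVP//B3LYP-D3(BJ)/def2-SVP in the gas phase was 2.3 kcal/mol too high. For the whole step the optimised molecules yield a reaction energy that comes to -13.9 kcal/mol between the separate, relaxed molecules of the two sides, in enthalpy at PBE0-D3(BJ)/def2-TZVP//B3LYP-D3(BJ)/def2-SVP in the gas phase.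

The geometry of the saddle point comes next, beginning with the two bonds at silicon. The optimised structures show Si7-F6 measuring 1.64 Å at the product end of the path and Si7-F6 measuring 1.88 Å at the transition state. The forecast of 1.95 Å for Si7-F6 was 0.07 Å too long, which counts as a hit. The bond that breaks at silicon appears as Si7-C8 measuring 1.90 Å at the reactant end of the path and Si7-C8 measuring 2.08 Å at the transition state. The forecast of 2.25 Å for Si7-C8 was 0.17 Å too long. The remaining drawn bond at fluorine appears as C4-F6 measuring 1.40 Å at the reactant end of the path and C4-F6 measuring 1.95 Å at the transition state.

The electronic side of the same structures can be read next. By bond order is meant the Wiberg bond order in the IAO basis, by charge the IAO charge, at B3LYP-D3(BJ)/def2-SVP. At silicon the calculation places 0.80 e on Si7 at the reactant end of the path and 0.94 e on Si7 at the transition state. At fluorine the same comparison sets -0.34 e on F6 at the reactant end of the path beside -0.53 e on F6 at the transition state. One carbon of the new double bond has 0.20 e on C4 at the reactant end of the path and 0.14 e on C4 at the transition state. By these charges, the forecaster's guess of a developing cationic centre does not hold for C4, which becomes less positive. Its neighbour has -0.53 e on C8 at the reactant end of the path and -0.50 e on C8 at the transition state.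

How far have the bonds come at the saddle point? The structure there carries Si7-F6 with a bond order of 0.36, Si7-C8 with a bond order of 0.56 and C4-F6 with a bond order of 0.28, and the carbon pair appears as C8-C4 with a bond order of 1.30. The bond order of C4-F6 at the transition state, 0.28, is smaller than that of Si7-C8, 0.56. The path runs in one stage, and along the path Si7-C8 lags behind C4-F6. Si7-F6 has covered 51% of the way to its product bond order at the transition state, and Si7-C8 has covered 38% of the way to its product bond order. C4-F6 has covered 68% of the way to its product bond order. On average the three forming and breaking bonds stand at 52% of their change in bond order. As for the position of the saddle point on the path, the blind forecast that the transition state would be central holds: the saddle point is central.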